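Look first at what sits around the reacting atoms. In `CC(=O)C1=CC(=O)[CH:3]=[CH:7]C1=O` the carbons C3 and C7 are joined by a double bond inside a six-membered ring, and each of them has a ring carbonyl group as its other neighbour. An acetyl group hangs on the second double bond of the ring, across from them. The partner is `[N-:4]=[N+:1]=[O:9]`, three atoms in a row, with N4 at one end and O9 at the other. What has to happen? N4-C3 forms and O9-C7 forms, while C7-C3 and N1-O9 each drop to a single bond. That gives `CC(=O)C1=CC(=O)[C@H]2N=NO[C@H]2C1=O`, and the reacting atoms form a ring of five at the transition state.

What would you say with the structures alone? The forecaster reasoned that this three-atom partner is very stable in itself and reluctant to add. It argued that the linear row of atoms would have to bend, and that the two new single bonds would have to pay for the lost pi bonding. The forecaster judged the alkene to be electron-poor between its two carbonyl groups, with the acetyl group expected to pull further. It expected a wide orbital gap in both directions and so a high barrier. For the reaction energy, the forecaster thought that the new single bonds should bring some gain. It reasoned that the lost conjugation with both carbonyl groups would eat into that gain, so that the step should end only mildly below its start.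

Now you need a convention: barriers are counted from the separated molecules; unless something else is named they are given in electronic energy, in the gas phase, at ωB97M-V/def2-TZVP//B3LYP-D3(BJ)/def2-SVP. For this saddle point the calculation gives a barrier in electronic energy above the separated molecules at ωB97M-V/def2-TZVP//B3LYP-D3(BJ)/def2-SVP in the gas phase that comes to 29.6 kcal/mol. On the height of the climb, the blind forecast of 30.0 kcal/mol for the barrier in electronic energy above the separated molecules at ωB97M-V/def2-TZVP//B3LYP-D3(BJ)/def2-SVP in the gas phase lies 0.4 kcal/mol over the calculated value and counts as a hit. The two sides of the equation are linked by a -1.5 kcal/mol reaction energy in electronic energy between the separate, relaxed molecules of the two sides at ωB97M-V/def2-TZVP//B3LYP-D3(BJ)/def2-SVP in the gas phase. The blind forecast of -8.0 kcal/mol for the reaction energy in electronic energy between the separate, relaxed molecules of the two sides at ωB97M-V/def2-TZVP//B3LYP-D3(BJ)/def2-SVP in the gas phase lies 6.5 kcal/mol under the calculated value.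

From where else can you count? The two molecules form a complex on their way in, and from there you find a barrier in electronic energy above the complex of the two partners at ωB97M-V/def2-TZVP//B3LYP-D3(BJ)/def2-SVP in the gas phase that comes to 33.3 kcal/mol. At the geometry's own level, counted from the complex of the two partners the barrier in electronic energy at B3LYP-D3(BJ)/def2-SVP in the gas phase is 4.9 kcal/mol higher than counted from the separated molecules. One caution: in a basis of this size each partner borrows the other's basis functions once the two are close, which lowers the complex and the transition state by a few kcal/mol against the separated molecules (basis-set superposition).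

And what do other levels say of the same geometries? Set side by side, on the geometries optimised at B3LYP-D3(BJ)/def2-SVP, the saddle point's and those of the minima on both sides, the barrier in electronic energy above the separated molecules in the gas phase comes to 26.1 kcal/mol at B3LYP-D3(BJ)/def2-SVP, 29.4 kcal/mol at B3LYP/6-31G(d), 29.3 kcal/mol at M06-2X/6-311+G(d,p), 33.0 kcal/mol at ωB97X-D/def2-TZVP and 29.6 kcal/mol at ωB97M-V/def2-TZVP. Against the geometry's own level, going from B3LYP-D3(BJ)/def2-SVP to B3LYP/6-31G(d)//B3LYP-D3(BJ)/def2-SVP, in electronic energy in the gas phase, raises the barrier, counted from the separated molecules, by 3.3 kcal/mol. Likewise, going from B3LYP-D3(BJ)/def2-SVP to M06-2X/6-311+G(d,p)//B3LYP-D3(BJ)/def2-SVP, in electronic energy in the gas phase, raises the barrier, counted from the separated molecules, by 3.1 kcal/mol. Finally, going from B3LYP-D3(BJ)/def2-SVP to ωB97X-D/def2-TZVP//B3LYP-D3(BJ)/def2-SVP, in electronic energy in the gas phase, raises the barrier, counted from the separated molecules, by 6.9 kcal/mol.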